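Exam question: for the step `COC[C:4]1=[CH:1][CH:7]=[CH:8][C@@H:3]1[B:9](OC)OC>>COC[C@@:4]1([B:9](OC)OC)[CH:1]=[CH:7][CH:8]=[CH:3]1`, which bonds change, how high is the barrier, and how does the path run from one end to the other?

The ring has five carbon atoms. C3 carries one hydrogen and the boryl group, whose boron B9 bears two methoxy groups. Next to it, C4 carries the methoxymethyl group and is joined to C1 by a double bond; C7 and C8, the second double bond of the ring, link C1 back to C3. On the right-hand side B9 sits on C4 beside the methoxymethyl group, and C3 carries its hydrogen alone. So B9-C4 forms and B9-C3 breaks. In the drawing C4-C1 and C7-C8 drop to single bonds, while C1-C7 and C3-C8 rise to double bonds. As drawn, from left to right, this step is a [1,5]-sigmatropic shift of a boryl group around a cyclopentadiene ring.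

The forecaster pictured a single transition state in which boron would bridge C3 and C4. It reasoned that this bridge would couple the breaking of B9-C3 to the forming of B9-C4, so that the two bonds would change together and neither would lead. The forecaster concluded that the path should run in one continuous stage, with no intermediate along it. It judged that the bridged geometry should keep the transition state central. The forecaster argued that the empty p orbital on boron should ease the shift. The two methoxy groups on boron should temper that vacancy and raise the barrier, and a product slightly higher in energy should add to it.

Now the path, from the reactant end. What follows is electronic energy at B3LYP-D3(BJ)/def2-SVP in the gas phase wherever nothing else is named, with each barrier counted from the minimum at the reactant end of the path. The charges are IAO charges and the bond orders are of Wiberg's kind, in the IAO basis. Take B9 and its contacts to C4 and C3: 3% into the stretch of the path in which the bonds change, the electronic energy at B3LYP-D3(BJ)/def2-SVP in the gas phase stands at 3.2 kcal/mol above the minimum at the reactant end of the path; B9-C4 is 2.37 Å long (bond order 0.08), B9-C3 is 1.61 Å long (0.85).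

Where does the transition state lie? The transition state comes at 57% of the stretch of the path in which the bonds change. And how do B9-C4 and B9-C3 stand at that point? 57% into the stretch of the path in which the bonds change, the electronic energy at B3LYP-D3(BJ)/def2-SVP in the gas phase stands at 14.4 kcal/mol above the minimum at the reactant end of the path; B9-C4 is 1.82 Å long (bond order 0.48), B9-C3 is 1.80 Å long (0.50). The blind forecast that the transition state would be central holds: the two forming and breaking bonds have made 51% of their change in bond order at the transition state, on average: by that measure (under 40% early, over 60% late) it is central; where it lies on the way, in per cent of the stretch, is another measure.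

How high is the barrier? The calculation gives a 14.9 kcal/mol barrier in electronic energy above the minimum at the reactant end of the path at ωB97M-V/def2-TZVP//B3LYP-D3(BJ)/def2-SVP in the gas phase. The path's own barrier comes out as a 14.4 kcal/mol barrier in electronic energy above the minimum at the reactant end of the path at B3LYP-D3(BJ)/def2-SVP in the gas phase. The blind forecast of 22.0 kcal/mol for the barrier in electronic energy above the minimum at the reactant end of the path at B3LYP-D3(BJ)/def2-SVP in the gas phase came out 7.6 kcal/mol too high.

Do B9-C4 and B9-C3 change together or one after the other? B9-C4 reaches half of its change at 54% of the stretch of the path in which the bonds change, and B9-C3 reaches half of its change at 58% of that stretch. The blind forecast that the two bonds would change together along the path is left without a verdict here. On the shape of the path, the forecast that the path would run in one stage holds: along the path the bonds change in one stage.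

Past the saddle point the atoms to watch are B9, C4 and C3: 75% into the stretch of the path in which the bonds change, the electronic energy at B3LYP-D3(BJ)/def2-SVP in the gas phase stands at 10.2 kcal/mol above the minimum at the reactant end of the path; B9-C4 is 1.66 Å long (bond order 0.73), B9-C3 is 2.07 Å long (0.21). At 75% of that stretch the path is not yet at its end: the energy there lies 5.8 kcal/mol above the minimum at the product end of the path. The step carries a 4.4 kcal/mol reaction energy in electronic energy between the minima at the two ends of the path at B3LYP-D3(BJ)/def2-SVP in the gas phase.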